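Which bonds are gone and which are new across `CC(C)(C)[c:1]1[n:7][s:9][c:4](=O)[o:3]1>>CC(C)(C)[C:1]#[N+:7][S-:9].O=[C:4]=[O:3]`, and what does this step say for a further step of its class? The reactant `CC(C)(C)[c:1]1[n:7][s:9][c:4](=O)[o:3]1` carries a tert-butyl group on C1 and a carbonyl oxygen on C4. As drawn, from left to right, this step is a loss of carbon dioxide from a 1,3,4-oxathiazol-2-one to a nitrile sulfide. The reactant is a five-membered ring of two carbons, one oxygen, one nitrogen and one sulfur. Within the ring, C1 is bonded to O3 and N7, and C4 is bonded to O3 and S9. The product side holds two separate molecules. One, `CC(C)(C)[C:1]#[N+:7][S-:9]`, is an open chain of C1, N7 and S9, with the tert-butyl group at its carbon end. As drawn, N7 in this chain has a positive formal charge and S9, its end atom, a negative one. The other, `O=[C:4]=[O:3]`, has C4 at its centre, between O3 and the oxygen that was the carbonyl oxygen of the ring. Two bonds break: C1-O3 and S9-C4. No pair of atoms that stood apart in the reactant is joined on the product side. C1-N7 is drawn as a double bond in the ring and as a triple bond in the chain. C4-O3 rises to a double bond. The geometries come from B3LYP-D3(BJ)/def2-SVP and stay the same at both levels; reaction energies are differences between the separate, relaxed molecules of the two sides; the comparison is of electronic energies in the gas phase. For this step the calculation gives a reaction energy of 11.0 kcal/mol at B3LYP/def2-SVP and of 16.2 kcal/mol at B3LYP-D3(BJ)/def2-SVP; that is a shift of +5.2 kcal/mol. For this class (261 counted steps), the shift has a median of +4.8 kcal/mol, eight of ten from +4.5 kcal/mol to +5.3 kcal/mol; among those counted, this step lies inside that span. On a further step of the class, add 4.8 kcal/mol to the value at B3LYP/def2-SVP, and the result estimates its reaction energy at B3LYP-D3(BJ)/def2-SVP, usually to within 0.5 kcal/mol (how far the span above reaches from its median); such a margin covers the move from one level to the other and says nothing of the error left at the second. For this step the rule yields 11.0 kcal/mol plus 4.8 kcal/mol, that is 15.8 kcal/mol; the value computed at B3LYP-D3(BJ)/def2-SVP is 16.2 kcal/mol, a gap of 0.4 kcal/mol, inside the margin.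

How often such an estimate holds was counted on some computed cases of the class; for further cases it may hold less often.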